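`[H]/N=[C:5](/CN)[C:4](=[O:1])[NH:3]O`

The reaction as drawn has its carbonyl carbon C4 between the imine carbon C5 and the nitrogen N3, and N3 carries a hydroxyl group: `[H]/N=[C:5](/CN)[C:4](=[O:1])[NH:3]O>>[O+:1]#[C-:4].[H]/N=[C:5](/CN)[NH:3]O`. The steps of one class all share one pattern of changing bonds between the same elements; in this step a carbon-nitrogen bond forms, a carbon-carbon bond breaks, a carbon-nitrogen bond breaks and a carbon-oxygen double bond becomes a triple bond; the members are steps that start from one molecule, taken from a public data set and computed anew. The sorting looks at the changing bonds and at which of them share an atom, at nothing beyond in the molecule; the members hold up to 10 non-hydrogen atoms. The reactant `[H]/N=[C:5](/CN)[C:4](=[O:1])[NH:3]O` is an amide: C4 bears O1 as its carbonyl oxygen, and the amide nitrogen N3 bears a hydroxyl group and a hydrogen. C5 bears an imine nitrogen with its hydrogen and an aminomethyl group. C4 and C5 each have three neighbours as drawn and are joined directly, so the imine and the carbonyl group stand side by side. Both single bonds at C4 break, C4-C5 and N3-C4, and C4-O1 rises to a triple bond. N3-C5 forms at the carbon that gave up C4. Three of the four labelled atoms form a ring at the saddle point, and the other labelled atom lies outside it. The products are carbon monoxide, `[C-:4]#[O+:1]`, with a formal positive charge on O1 and a formal negative charge on C4, and `[H]/N=[C:5](/CN)[NH:3]O`, where C5 now bears N3 as a hydroxyamino group beside the imine nitrogen. B3LYP-D3(BJ)/def2-SVP, gas phase, for energies, geometries and harmonic frequencies alike; in this class one molecule passes through the saddle point, and both barriers count from the minimum at the reactant end of the path. No vibration is ever at rest; what all of them keep at absolute zero is the zero-point energy, and its change enters the barrier. In electronic energy the barrier is 72.7 kcal/mol, with zero-point energy 69.5 kcal/mol: this step's correction comes to -3.2 kcal/mol. Over 61 counted steps of the class: a median correction of -3.0 kcal/mol, -3.6 kcal/mol to -2.3 kcal/mol for four in five; this step's correction lies inside that range. On a further step of the class take 3.0 kcal/mol off the electronic barrier and keep a margin of 0.7 kcal/mol: that held in at least four of five counted steps. Checked on this step itself: 69.7 kcal/mol from the rule, 69.5 kcal/mol from the calculation, a distance of 0.2 kcal/mol, inside the margin.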